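The bonds that have to be broken and made are read off the atom labels of the reaction as drawn: `O=[N+]([O-])c1cccc([C:9]2=[C:7](C(F)(F)F)[CH2:1][C:8](=[O:2])[CH2:4]2)c1>>[O+:2]#[C-:8].O=[N+]([O-])c1cccc([C:9](=[CH2:4])[C:7](C(F)(F)F)=[CH2:1])c1`. As drawn, from left to right, this step is a cheletropic loss of carbon monoxide from a cyclic ketone to a diene. On the left stands a single molecule, `[O:2]=[C:8]1[CH2:4][C:9](c2cccc([N+](=O)[O-])c2)=[C:7](C(F)(F)F)[CH2:1]1`, a five-membered cyclic ketone with one carbon-carbon double bond in its ring. On the right stand two molecules: carbon monoxide, `[C-:8]#[O+:2]`, and an open-chain diene, `[CH2:4]=[C:9]([C:7](=[CH2:1])C(F)(F)F)c1cccc([N+](=O)[O-])c1`. The carbonyl carbon C8 is bonded to the methylene carbons C1 and C4, and C4-C8 and C1-C8, both single bonds as drawn, are the two bonds that break. No bond forms between atoms that were unbonded on the left. C8 and O2 make up the carbon monoxide. C8-O2, a double bond in the ketone, is drawn as a triple bond on the product side, with a positive formal charge on O2 and a negative formal charge on C8. In the remaining carbon skeleton, C4-C9 rises to a double bond and C7-C1 rises to a double bond, while C9-C7 drops to a single bond. The open chain runs C1, C7, C9, C4, with the methylene carbons C1 and C4 at its ends. C9 bears a phenyl ring with a nitro group in the meta position, and C7 bears a trifluoromethyl group. The geometries, the harmonic frequencies and the energies all come from one level, B3LYP-D3(BJ)/def2-SVP in the gas phase; the two reaction energies told here are taken between the separate, relaxed molecules of the two sides, as the product side's energy less the reactant side's; in this class one molecule becomes two. This step's reaction energy: 32.1 kcal/mol in electronic energy, 28.4 kcal/mol with zero-point energy; the correction is -3.7 kcal/mol. Every vibration keeps some energy even at absolute zero, its zero-point energy; two molecules made from one have fewer vibrations together than the one had. For the 8,144 computed steps of whatever class in which one molecule becomes two, the largest with 24 non-hydrogen atoms, the middle one of the corrections is -3.8 kcal/mol; four in five stay between -5.0 kcal/mol and -2.4 kcal/mol; without a class to go by, the estimate is the electronic reaction energy less 3.8 kcal/mol, give or take 1.4 kcal/mol. Narrowed to this class (454 counted steps) the median correction is -4.1 kcal/mol and four in five fall between -4.3 kcal/mol and -3.8 kcal/mol; this step's own correction lies over that range. The class's rule gives a further step's reaction energy with zero-point energy as its electronic reaction energy less 4.1 kcal/mol, give or take 0.3 kcal/mol, as far as that range reaches from the median; neither margin says how accurate a reaction energy is at this level: each measures the spread of the correction. Worked on this step, the rule by the count of molecules gives 28.3 kcal/mol; computed: 28.4 kcal/mol; 0.1 kcal/mol apart, inside the count's margin of 1.4 kcal/mol. The class's rule, worked likewise: 32.1 kcal/mol less 4.1 kcal/mol gives 28.0 kcal/mol, 0.4 kcal/mol from the computed 28.4 kcal/mol, outside the class's margin of 0.3 kcal/mol; the nearer estimate is the coarser one. With the geometries unchanged, a better level, ωB97M-V/def2-TZVP, gives this step an electronic reaction energy of +25.6 kcal/mol.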